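`C/N=[C:9](/C)[C:5](=[O:8])[O:6]O>>[O+:8]#[C-:5].C/N=[C:9](/C)[O:6]O` How does the charge on the inner oxygen atom of the hydroperoxy group, the one bonded to the carbonyl carbon, develop along the path from one carbon neighbour to the other?

The reactant `C/N=[C:9](/C)[C:5](=[O:8])[O:6]O` is a peroxy acid whose carbonyl carbon is bonded to the carbon of an imine; that imine carbon also carries a methyl group, and its nitrogen carries another. The products are carbon monoxide, `[O+:8]#[C-:5]`, and `C/N=[C:9](/C)[O:6]O`, in which the hydroperoxy group is bonded directly to the imine carbon. Two bonds break, C5-C9 and C5-O6, and one bond forms, C9-O6. The carbonyl group thus leaves the chain, and the two atoms that held it are joined to each other. As to the ends of the path, the product end of the path is one complex in which the product molecules lie side by side.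

In the order reactant end of the path, transition state, product end, the bonds that change have these Wiberg orders (IAO basis, at B3LYP-D3(BJ)/def2-SVP): C9-O6 0.01, 0.32, 1.00; C5-C9 0.95, 0.81, 0.00; C5-O6 1.10, 0.26, 0.00; C5-O8 1.73, 2.20, 2.52. The three atoms C5, C9 and O6 make up a three-membered ring at the transition state, while the bond C5-O8 lies outside that ring. Within this ring, of the bonds that form or break, C5-O6, which breaks, has come furthest at the transition state, 76% of its change in bond order, and C5-C9, which breaks, least, 15%. The synchronicity at the transition state is 0.57: it is counted only over the bonds that form or break (C9-O6, C5-C9 and C5-O6), not over those that only change their order, and 1 would mean that all of them have gone through the same share of their change in bond order.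

In the same order, the labelled atoms' IAO charges, at B3LYP-D3(BJ)/def2-SVP, in e: O8 -0.43, -0.20, -0.18; C5 0.46, 0.38, 0.17; C9 0.12, 0.26, 0.35; O6 -0.15, -0.36, -0.20. O6 is the peroxide oxygen that is attached to the carbonyl carbon in the reactant and to the imine carbon in the product; its other neighbour, the oxygen of the hydroxyl end, stays the same throughout. For this atom the calculation finds that O6 is more negative at the transition state than at either end of the path: by 0.21 e than at the reactant end, by 0.16 e than at the product end. O8 is the carbonyl oxygen of the peroxy acid group, bonded to C5 alone, and it becomes the oxygen atom of carbon monoxide. In the computed charges, on the way to the transition state O8 has become more positive by 0.23 e: the largest such shift among the labelled atoms. With regard to the two bonds of the ring named above, O6 is an end of C5-O6, the bond that has come furthest; O8 is an end of neither C5-O6 nor C5-C9. The passage of the hydroperoxy group from the carbonyl carbon to the imine carbon, with release of carbon monoxide, has a barrier of 71.1 kcal/mol in electronic energy above the minimum at the reactant end of the path at ωB97M-V/def2-TZVP//B3LYP-D3(BJ)/def2-SVP in the gas phase.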